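How high is the barrier of this reaction, and does it have just one value?

Look at the drawing first: `F[C:8]([CH:9]=[CH2:2])=[CH2:1].COC(=O)[C:5](SC)=[CH2:7]>>COC(=O)[C@:5]1(SC)[CH2:1][C:8](F)=[CH:9][CH2:2][CH2:7]1`. C8 carries the fluorine and sits next to the methylene end C1, while C9 carries only hydrogen and sits next to the methylene end C2. In the other molecule, C5 carries an ester group and a methylthio group, and C7 is a bare methylene end. Two bonds form, C2-C7 and C1-C5, and the product has a six-membered ring. C8-C9 rises to a double bond, while C2-C9, C8-C1 and C7-C5 each drop to a single bond.

The step drawn here, read from left to right, is a Diels-Alder reaction.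

The transition state we are discussing is exo, with the ester carbonyl group s-cis to the reacting C7-C5 double bond. The forecaster reasoned that gaining two sigma bonds for two pi bonds would make the step run downhill. It reasoned that the fluorine would lower the reactivity of the diene a little. It assumed that the diene would spend some energy on reaching its s-cis conformation. The forecaster expected the pair of groups on C5 to stabilise the starting alkene, and that this would raise the barrier somewhat and reduce the driving force slightly.

Any number needs a convention first: here the level is ωB97M-V/def2-TZVP//B3LYP-D3(BJ)/def2-SVP in the gas phase, energies are told in electronic energy and a barrier is measured from the separated molecules, save where something else is named. On that footing, the calculation finds a barrier of 16.1 kcal/mol above the separated molecules, in electronic energy at ωB97M-V/def2-TZVP//B3LYP-D3(BJ)/def2-SVP in the gas phase. The blind forecast of 20.5 kcal/mol for the barrier in electronic energy above the separated molecules at ωB97M-V/def2-TZVP//B3LYP-D3(BJ)/def2-SVP in the gas phase proved 4.4 kcal/mol too high.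

So does this saddle point have only that one value? Keep its geometry and those of the neighbouring minima, and change the method used for the energy. On the geometries optimised at B3LYP-D3(BJ)/def2-SVP, the saddle point's and those of the minima on both sides, the barrier in electronic energy above the separated molecules in the gas phase comes to 7.4 kcal/mol at B3LYP-D3(BJ)/def2-SVP, 8.1 kcal/mol at B3LYP-D3(BJ)/6-31G(d), 12.3 kcal/mol at M06-2X/6-31G(d), 14.7 kcal/mol at ωB97X-D/6-311+G(d,p) and 16.1 kcal/mol at ωB97M-V/def2-TZVP.

Now take the shifts, one comparison at a time. First, set against B3LYP-D3(BJ)/def2-SVP, B3LYP-D3(BJ)/6-31G(d)//B3LYP-D3(BJ)/def2-SVP moves the barrier, counted from the separated molecules, by 0.7 kcal/mol: the two values count as about the same; both barriers are in electronic energy in the gas phase. Next, set against B3LYP-D3(BJ)/def2-SVP, M06-2X/6-31G(d)//B3LYP-D3(BJ)/def2-SVP raises the barrier, counted from the separated molecules, by 4.9 kcal/mol; both barriers are in electronic energy in the gas phase. Lastly, set against B3LYP-D3(BJ)/def2-SVP, ωB97X-D/6-311+G(d,p)//B3LYP-D3(BJ)/def2-SVP raises the barrier, counted from the separated molecules, by 7.3 kcal/mol; both barriers are in electronic energy in the gas phase.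

Where does the step lead? The path ends with a -43.3 kcal/mol reaction energy between the minima at the two ends of the path, in electronic energy at ωB97M-V/def2-TZVP//B3LYP-D3(BJ)/def2-SVP in the gas phase. The calculation also has a -40.9 kcal/mol reaction energy between the minima at the two ends of the path, in electronic energy at B3LYP-D3(BJ)/def2-SVP in the gas phase. A third value is a -48.6 kcal/mol reaction energy between the separate, relaxed molecules of the two sides, in electronic energy at ωB97M-V/def2-TZVP//B3LYP-D3(BJ)/def2-SVP in the gas phase. The blind forecast of -36.0 kcal/mol for the reaction energy in electronic energy between the separate, relaxed molecules of the two sides at ωB97M-V/def2-TZVP//B3LYP-D3(BJ)/def2-SVP in the gas phase proved 12.6 kcal/mol too high.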